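`C1C[C:8]([CH3:1])=[C:3]([N-:10][N+:6]#[C:7]C2CC2)C1`

Where does the hydrogen H1 go when this molecule reacts?

Start at the reactant end of the path, where H1 sits on the methyl carbon C1 of `C1C[C:8]([CH3:1])=[C:3]([N-:10][N+:6]#[C:7]C2CC2)C1`. The reaction as drawn carries it to C7: `C1C[C:8]([CH3:1])=[C:3]([N-:10][N+:6]#[C:7]C2CC2)C1>>C1C[C:8](=[CH2:1])/[C:3](=[N:10]\[N:6]=[CH:7]\C2CC2)C1`. As drawn, from left to right, this step is a [1,6] shift of hydrogen from a methyl group, cis to the dipole on the far carbon of the vinyl group, to the nitrile carbon of an N-vinyl nitrile imine, giving an azine. This shift is one of two rival steps of this nitrile imine, and this calculation does not show it to beat the other, ring closure to a 4H-pyrazole.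

Let us read the reactant slowly. The five-membered carbon ring holds two neighbouring atoms that matter here, C8 and C3, joined by a double bond. C8 carries the methyl carbon C1, and C1 carries H1. C3 carries N10, which is drawn with a negative charge. N10 is joined to N6, which is drawn with a positive charge, and N6 is joined by a triple bond to C7. The cyclopropyl ring stands on C7, and C7 carries no hydrogen in the reactant. The chain from C1 through C8, C3, N10 and N6 to C7 holds six atoms, and H1 has to pass from one end of it to the other.

Now compare the two sides. One bond forms, H1-C7, and one breaks, H1-C1. The chain between them is redrawn: C1-C8 rises to a double bond, C8-C3 drops to a single bond, C3-N10 rises to a double bond, and the triple bond N6-C7 is drawn double in the azine. N10 and N6 carry no formal charges in that drawing. The five-membered ring and the cyclopropyl ring are drawn intact on both sides.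

Where does the transition state lie? The transition state lies at 50% of the stretch of the path in which the bonds change.

Unless the sentence names something else, read every energy as electronic energy at B3LYP-D3(BJ)/def2-SVP in the gas phase and every barrier as measured from the minimum at the reactant end of the path. By bond order is meant the Wiberg bond order in the IAO basis.

Look at H1 there, between C1 and C7. In the calculation, once 50% of the stretch of the path in which the bonds change lies behind, the electronic energy at B3LYP-D3(BJ)/def2-SVP in the gas phase has come to 22.5 kcal/mol above the minimum at the reactant end of the path; H1-C7 measures 1.37 Å (bond order 0.44), H1-C1 measures 1.36 Å (0.48).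

How high is the climb? It comes out as a barrier of 22.5 kcal/mol in electronic energy above the minimum at the reactant end of the path at B3LYP-D3(BJ)/def2-SVP in the gas phase. Beside it stands a barrier of 24.4 kcal/mol in electronic energy above the minimum at the reactant end of the path at ωB97M-V/def2-TZVP//B3LYP-D3(BJ)/def2-SVP in the gas phase.

How far have the two bonds come at this point, going by their bond orders? At the transition state the two forming and breaking bonds stand, on average, at 49% of their change in bond order; under 40% counts as early and over 60% as late, so it is central; the per cent of the stretch measures something else, the place on the way. The path has a single stage.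

Take H1-C7 and H1-C1 once again, on the product side of the transition state. On the computed path, once 98% of the stretch of the path in which the bonds change lies behind, the electronic energy at B3LYP-D3(BJ)/def2-SVP in the gas phase has come to 8.1 kcal/mol above the minimum at the reactant end of the path; H1-C7 measures 1.10 Å (bond order 0.87), H1-C1 measures 2.03 Å (0.04).

At 98% of that stretch the path is not yet at its end: the energy there lies 30.1 kcal/mol above the minimum at the product end of the path. The calculation gives a -22.0 kcal/mol reaction energy in electronic energy between the minima at the two ends of the path at B3LYP-D3(BJ)/def2-SVP in the gas phase.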